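`O=[C:7]=[C:4](F)F.CC(C)[C:2]#[CH:1]`

Let us take our time with what is drawn on the board before we ask for a single energy. On one partner, C7 carries the oxygen and is doubly bonded to C4, and C4 carries two fluorines. On the other partner, C2 carries an isopropyl group, C1 carries one hydrogen, and these two carbons share a triple bond. Here is the step as drawn: `O=[C:7]=[C:4](F)F.CC(C)[C:2]#[CH:1]>>CC(C)[C:2]1=[CH:1][C:4](F)(F)[C:7]1=O`. As drawn, from left to right, this step is a [2+2] cycloaddition of a ketene with an alkyne to a cyclobutenone.

Reading the labels, we see that C4-C1 forms and C7-C2 forms. C4-C7 drops to a single bond. C2-C1 is drawn triple on the left and double on the right. The product is a four-membered ring that keeps the oxygen on C7 and both fluorines on C4.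

The saddle point and the minima on both sides were optimised at B3LYP-D3(BJ)/def2-SVP, and every other level on our board is a single point on those geometries. So we have open questions. How high is the barrier at the level of the optimisation? What does each of the other levels give for it? And by how much does each of them differ from that reference? Unless something else is named, barriers are counted from the separated molecules and given in electronic energy, in the gas phase, at B3LYP-D3(BJ)/def2-SVP.

We begin at the reference, where the calculation gives a 2.4 kcal/mol barrier in electronic energy above the separated molecules at B3LYP-D3(BJ)/def2-SVP in the gas phase. The first single point on our list comes out with a 6.1 kcal/mol barrier in electronic energy above the separated molecules at B3LYP/6-31G(d)//B3LYP-D3(BJ)/def2-SVP in the gas phase.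

Keeping that basis set, we write down the next single point, which has a 0.4 kcal/mol barrier in electronic energy above the separated molecules at B3LYP-D3(BJ)/6-31G(d)//B3LYP-D3(BJ)/def2-SVP in the gas phase. Now we also count from the complex, and that same single point shows a 5.9 kcal/mol barrier in electronic energy above the complex of the two partners at B3LYP-D3(BJ)/6-31G(d)//B3LYP-D3(BJ)/def2-SVP in the gas phase. One caution: in a basis of this size each partner borrows the other's basis functions once the two are close, which lowers the complex and the transition state by a few kcal/mol against the separated molecules (basis-set superposition).

One level remains on our list. It brings a 5.0 kcal/mol barrier in electronic energy above the separated molecules at M06-2X/6-311+G(d,p)//B3LYP-D3(BJ)/def2-SVP in the gas phase.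

Now we turn to the two ends of the path. How far below the separated partners does the ring lie? We take the levels in the same order and start with a -74.4 kcal/mol reaction energy in electronic energy between the separate, relaxed molecules of the two sides at B3LYP-D3(BJ)/def2-SVP in the gas phase. Next we write a -71.8 kcal/mol reaction energy in electronic energy between the separate, relaxed molecules of the two sides at B3LYP/6-31G(d)//B3LYP-D3(BJ)/def2-SVP in the gas phase. Then come a -76.7 kcal/mol reaction energy in electronic energy between the separate, relaxed molecules of the two sides at B3LYP-D3(BJ)/6-31G(d)//B3LYP-D3(BJ)/def2-SVP in the gas phase and a -72.6 kcal/mol reaction energy in electronic energy between the separate, relaxed molecules of the two sides at M06-2X/6-311+G(d,p)//B3LYP-D3(BJ)/def2-SVP in the gas phase.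

Back to the saddle point, and to the differences we asked about, taken in the same order. With B3LYP-D3(BJ)/def2-SVP as the reference, B3LYP/6-31G(d)//B3LYP-D3(BJ)/def2-SVP gives a barrier, counted from the separated molecules, that is 3.7 kcal/mol higher, in electronic energy in the gas phase. For the next single point, with B3LYP-D3(BJ)/def2-SVP as the reference, B3LYP-D3(BJ)/6-31G(d)//B3LYP-D3(BJ)/def2-SVP gives a barrier, counted from the separated molecules, that is 2.0 kcal/mol lower, in electronic energy in the gas phase. Finally, with B3LYP-D3(BJ)/def2-SVP as the reference, M06-2X/6-311+G(d,p)//B3LYP-D3(BJ)/def2-SVP gives a barrier, counted from the separated molecules, that is 2.6 kcal/mol higher, in electronic energy in the gas phase.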